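`c1ccc([C:7]([O:9][CH2:6][CH:1]=[CH2:2])=[S:3])nc1>>c1ccc([C:7](=[O:9])[S:3][CH2:2][CH:1]=[CH2:6])nc1`

`CC(C)[C:7]([O:9][CH2:6][CH:1]=[CH2:2])=[S:3]>>CC(C)[C:7](=[O:9])[S:3][CH2:2][CH:1]=[CH2:6]`

As drawn, from left to right, either reaction is a [3,3] rearrangement of an O-allylic thiono compound to the S-allylic thiolo compound, drawn as one step.

One thing differs between the two structures: the group on C7. The 2-pyridyl member carries a pyridine ring there, bound through the ring carbon next to the ring nitrogen. The isopropyl member carries an isopropyl group, bound through the carbon that holds two methyl groups. The rest of the drawing is common to both. C7 is double-bonded to S3 and single-bonded to O9, and O9 holds an allyl chain of C6, C1 and C2, with its double bond between C1 and C2.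

In both members the chain end C2 bonds to sulfur, so S3-C2 forms, and at the other end of the chain O9-C6 breaks. In the same step, C7-O9 rises to a double bond, S3-C7 drops to a single bond, C6-C1 rises to a double bond and C1-C2 drops to a single bond.

The changed group sits directly on C7. C7 is bound to S3 and O9 on both sides of the arrow, so it gains and loses no neighbour, while S3 and O9, next to it, each gain or lose one. Each product carries the allyl chain on S3 in place of O9, and the group on C7 stays as it was.

A gap is called only where it is larger than 1.0 kcal/mol; a barrier means, for both members, the height above the reactant at its lowest located minimum; both levels are asked on one set of geometries, optimised at B3LYP-D3(BJ)/def2-SVP; every barrier below is an electronic energy in the gas phase. Each member's transition state is a chair; the boat paths are not compared here.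

At M06-2X/def2-TZVP the barrier is 33.1 kcal/mol for the 2-pyridyl member and 35.9 kcal/mol for the isopropyl member: the 2-pyridyl member has the lower one, by 2.8 kcal/mol.

For the 2-pyridyl member the barrier at ωB97M-V/def2-TZVP is 32.0 kcal/mol, for the isopropyl member it is 34.7 kcal/mol: the two lie 2.7 kcal/mol apart, and the 2-pyridyl member has the lower barrier.

Set against M06-2X/def2-TZVP, ωB97M-V/def2-TZVP moves the 2-pyridyl member's barrier by -1.1 kcal/mol and the isopropyl member's by -1.2 kcal/mol; the gap, the isopropyl member's barrier less the 2-pyridyl member's, goes from +2.8 kcal/mol to +2.7 kcal/mol: a move of 0.1 kcal/mol.

Over 143 counted pairs, made of 121 reactions of this class, the sizes of the moves have these medians: 1.2 kcal/mol for a barrier, 0.2 kcal/mol for a gap; for eight of ten gaps the move is 0.4 kcal/mol or less; among the 80 pairs with a called gap at M06-2X/def2-TZVP the order is the same at ωB97M-V/def2-TZVP for 73, the other way round for none and too close to call for 7; this pair is among those counted.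

When a further pair of the class is taken up, carry the gap over from M06-2X/def2-TZVP to ωB97M-V/def2-TZVP unchanged and allow 0.4 kcal/mol, which covers eight cases of ten; a single barrier is another matter: its median move, 1.2 kcal/mol, is at least twice the gap's, 0.2 kcal/mol; these numbers are on the change of level alone, not on how true either level is.

For this pair the gap's move is 0.1 kcal/mol: within the 0.4 kcal/mol of eight in ten; the 2-pyridyl member has the lower barrier at M06-2X/def2-TZVP and at ωB97M-V/def2-TZVP alike: the order holds.

How often such an estimate holds was counted on some computed cases of the class; for further cases it may hold less often.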